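The bonds to be made and broken in `C[c:9]1o[cH:2][c:6](O)[c:8]1N>>C[C@@:9]12O[C@@H:2]1[C:6](O)=[C:8]2N` run among the labelled carbons C9, C2, C6 and C8. A carbon-carbon bond forms, an aromatic carbon-carbon bond becomes a double bond, two aromatic carbon-carbon bonds become single bonds and two aromatic carbon-oxygen bonds become single bonds: this step and the other members of its class, steps that start from one molecule, taken from a public data set and computed anew, share this pattern of bonds. Of a structure only the changing bonds, and which of them have an atom in common, decide on membership; 10 non-hydrogen atoms is the largest member's size. The reactant is a furan with three substituents and one remaining ring hydrogen. The ring oxygen stands between C9 and C2, and the ring path from C2 to C9 on the other side runs through C6 and C8. C9 carries the methyl group, C2 carries the hydrogen, C6 carries the hydroxyl group, and C8 carries the amino group. One molecule enters the step and one leaves it, with the same atoms. C9-C2 forms, joining the two carbons that flank the ring oxygen. C6-C2 drops to a single bond. C9-C8 drops to a single bond. C6-C8 rises to a double bond. The product is a bicycle in which two new rings share C9-C2: a three-membered ring of C9, C2 and the oxygen, and a four-membered ring of C9, C2, C6 and C8. C9 now bears the methyl group, the oxygen, C2 and C8, all through single bonds, and C2 bears its hydrogen, the oxygen, C9 and C6; both are drawn as stereocentres. The double bond of the four-membered ring has the hydroxyl group at C6 and the amino group at C8. Measured from the minimum at the reactant end of the path, the two barriers share one level, B3LYP-D3(BJ)/def2-SVP, which also gave geometries and harmonic frequencies; the gas counts as ideal, 1 atm, 298.15 K; in this class one molecule passes through the saddle point. Zero-point energy, thermal enthalpy and entropy all change on the way up; the first two changes, and minus the temperature times the third, make the electronic barrier a free energy of activation. For this step the calculation gives 93.4 kcal/mol in electronic energy and 90.9 kcal/mol in free energy: its correction is -2.5 kcal/mol. -2.7 kcal/mol is the median correction over 57 of the class's steps, and -3.5 kcal/mol to -1.8 kcal/mol holds four in five of them; the step told here lies inside that range. With only the electronic barrier of a further step in hand: take off 2.7 kcal/mol, keep 0.9 kcal/mol as margin; at least four of five counted steps lay inside. Here: 90.7 kcal/mol with the median correction, 90.9 kcal/mol by the calculation: 0.2 kcal/mol apart, inside the margin.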